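Start with the drawing: `FC(F)(F)[C:3]#[N+:4][S-:8].CS(=O)(=O)[C:7]#[N:2]>>CS(=O)(=O)[c:7]1[s:8][n:4][c:3](C(F)(F)F)[n:2]1`. A trifluoromethyl group sits on C3, and a methanesulfonyl group sits on C7. N4 carries a formal positive charge and S8 a formal negative one. As drawn, from left to right, this step is a 1,3-dipolar cycloaddition of a nitrile sulfide to a nitrile. Partner A is `FC(F)(F)[C:3]#[N+:4][S-:8]`, which bears C3, N4 and S8, and partner B is `CS(=O)(=O)[C:7]#[N:2]`, which bears N2 and C7.

The drawn structures demand two new bonds, C3-N2 and S8-C7. The product holds a five-membered ring. The drawing leaves open what happens between the two ends. How long are the new bonds at the saddle point? Which partner gives electrons? What does it cost to bend each partner into shape, and how high is the barrier?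

The optimised structure has C3-N2 at 2.30 Å and S8-C7 at 2.57 Å at the transition state, with a single imaginary frequency of 222i cm-1. At the other end of the path stand a C3-N2 distance of 1.37 Å at the product end of the path and an S8-C7 distance of 1.74 Å. The charges are IAO charges and the bond orders are of Wiberg's kind, in the IAO basis, at B3LYP-D3(BJ)/def2-SVP. How far has each new bond come, measured against its whole change? In the calculation, C3-N2 stands at 13% of its change in bond order at the transition state, and S8-C7 stands at 18% of its change in bond order. The two bonds drawn triple in the partners, C3-N4 and N2-C7, show a bond order of 2.28 for C3-N4 and a bond order of 2.66 for N2-C7. Where, then, does the saddle point lie between the two ends? This is an early transition state, and along the path the bonds change in one stage.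

Which way has charge moved between the partners? At the saddle point, partner A has given up 0.15 e of charge at the transition state, and partner B has taken up 0.15 e of charge at the transition state. The orbitals give a second view of the same question: the gap from the HOMO of partner B to the LUMO of partner A at B3LYP-D3(BJ)/def2-SVP, 7.6 eV, is larger than the gap from the HOMO of partner A to the LUMO of partner B at B3LYP-D3(BJ)/def2-SVP, 5.6 eV.

Now the energies: energies are given in electronic energy at ωB97M-V/def2-TZVP//B3LYP-D3(BJ)/def2-SVP in the gas phase, unless something else is named, and a barrier is counted from the complex of the two partners. And the price of bending each partner into shape? The electronic distortion energy of partner B at B3LYP-D3(BJ)/def2-SVP in the gas phase, 4.2 kcal/mol, is smaller than that of partner A, 9.7 kcal/mol. Against this cost stands an electronic interaction energy of -17.3 kcal/mol between the two distorted partners at the transition state at B3LYP-D3(BJ)/def2-SVP in the gas phase. What height does the step reach? The calculation gives a barrier of 5.2 kcal/mol in electronic energy above the complex of the two partners at ωB97M-V/def2-TZVP//B3LYP-D3(BJ)/def2-SVP in the gas phase. Where does the step end? The computed path closes with a -68.9 kcal/mol reaction energy in electronic energy between the minima at the two ends of the path at ωB97M-V/def2-TZVP//B3LYP-D3(BJ)/def2-SVP in the gas phase.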